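`C=[N:7]/C(N)=[CH:4]\[CH:2]=C`

Look for the bonds to be made and broken among C2, C4 and N7 in `C=[N:7]/C(N)=[CH:4]\[CH:2]=C>>[H]/[C-:4]=C(\N)[N+:7](=C)[CH:2]=C`. In this step, as in every member of its class, a carbon-nitrogen bond forms and a carbon-carbon bond breaks; the members are steps that start from one molecule, all from two public data sets and recomputed here. Membership goes by the changing bonds and by which of them share an atom, not by what else the molecule bears; the largest member has 10 non-hydrogen atoms.

What do you have at the start? One neutral open chain of seven non-hydrogen atoms. Walk along it with me. A terminal methylene group is double-bonded to N7, and N7 is singly bonded to a carbon that bears an amino group. That carbon is double-bonded to C4. C4 bears one hydrogen and is singly bonded to C2, and C2 bears one hydrogen and is double-bonded to a second terminal methylene group. Which atom do you watch? You watch C2: both changing bonds end there. C4-C2 breaks, and C2-N7 forms. Between C4 and N7 stands the carbon with the amino group, so the unit made of C2 and its methylene end is bonded to one neighbour of that carbon in the reactant and to the other in the product. What is new in the product, then? N7 now bears C2 as its third carbon and a formal positive charge, and C4, with its one hydrogen, bears a formal negative charge.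

The two barriers told here count from the minimum at the reactant end of the path; in this class one molecule passes through the saddle point; all at B3LYP-D3(BJ)/def2-SVP in the gas phase, the geometries and harmonic frequencies too. No vibration is ever at rest; what all of them keep at absolute zero is the zero-point energy, and its change enters the barrier. In electronic energy the barrier is 85.3 kcal/mol, with zero-point energy 82.7 kcal/mol: this step's correction comes to -2.6 kcal/mol. 250 steps of the class are counted: their median correction is -2.1 kcal/mol, and four of five run from -3.1 kcal/mol to -1.7 kcal/mol; this step's correction lies inside that range. A margin of 1.0 kcal/mol around the electronic barrier less 2.1 kcal/mol took in at least four in five of these steps: keep it for a further step. For this step the median correction gives 83.2 kcal/mol, the computed barrier 82.7 kcal/mol: a gap of 0.5 kcal/mol, inside the margin.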